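Which bonds change, and between which atoms, when this diazo compound meets this alkyne? The groups on and next to the reacting atoms stand in the drawing: `COC(=O)[CH:4]=[N+:1]=[N-:6].CC(C)[C:2]#[CH:9]>>COC(=O)[C@@H:4]1[N:1]=[N:6][C:2](C(C)C)=[CH:9]1`. The step drawn here, read from left to right, is a 1,3-dipolar cycloaddition of a diazo compound to an alkyne. In `COC(=O)[CH:4]=[N+:1]=[N-:6]` a methyl ester group sits on C4, which also carries one hydrogen and is doubly bonded to N1; N1 bears the formal positive charge and is doubly bonded to N6, the terminal nitrogen, which bears the formal negative charge. In `CC(C)[C:2]#[CH:9]` C2 and C9 are the two carbons of the triple bond: C9 is the terminal carbon with its hydrogen, and C2 carries the isopropyl group. Two bonds form: C4-C9 joins the carbon bearing the ester group to the terminal alkyne carbon, and N6-C2 joins the terminal nitrogen to the carbon bearing the isopropyl group. C4-N1 drops to a single bond, and C9-C2 drops to a double bond. The product `COC(=O)[C@@H:4]1[N:1]=[N:6][C:2](C(C)C)=[CH:9]1` is a ring of five atoms in which neither nitrogen bears a formal charge, and C4 is a stereocentre with the configuration given in the drawing. The barriers told here are electronic energies, all at B3LYP-D3(BJ)/def2-SVP; as its zero a barrier has the separated molecules; nothing was optimised in a solvent model: the gas-phase geometries are kept, and the energy in such a model is computed on them as they are. The barrier of this step is 15.3 kcal/mol in the gas phase, 16.5 kcal/mol in a conductor-like polarizable continuum model of toluene; that makes a shift of +1.2 kcal/mol. Across the 739 steps counted in this class, the shift of the barrier has +1.0 kcal/mol as its median and +0.1 kcal/mol to +1.7 kcal/mol as the span of eight in ten; this step, itself counted, lies within that span. Turning to a further step of this class, the estimate of the barrier in the conductor-like model of toluene is the value in the gas phase plus 1.0 kcal/mol, in most cases within 0.9 kcal/mol, the farthest that the span runs from its median; the margin speaks of the shift alone and leaves open whether the continuum model is right; the margin of this class is larger than half of its median shift (0.9 kcal/mol against 1.0 kcal/mol): in eight of ten counted steps the barrier shifts the same way, by +0.1 kcal/mol at one end and +1.7 kcal/mol at the other, so the class gives the direction and not the size. Carried out on this step, the rule gives 15.3 kcal/mol plus 1.0 kcal/mol, that is 16.3 kcal/mol; computed in the conductor-like model of toluene, the barrier is 16.5 kcal/mol; the gap, 0.2 kcal/mol, lies inside the margin; with nothing added the gap would be 1.2 kcal/mol.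

How often such an estimate holds was counted on some computed cases of the class; for further cases it may hold less often.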